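In `FC(F)(F)c1ccc([N:3]=[N+:5]=[N-:9])cc1` a chain of three nitrogen atoms hangs on a benzene ring through N3, and a trifluoromethyl group sits on the ring carbon opposite to it. N5 is the middle atom of the chain and carries the formal positive charge; N9 is the free end and carries the formal negative charge. In `C[Se][CH:1]=[CH2:2]` a methylselanyl group is bonded to C1 of a carbon-carbon double bond, and C2 is the unsubstituted methylene end. The product `C[Se][C@H:1]1[N:9]=[N:5][N:3](c2ccc(C(F)(F)F)cc2)[CH2:2]1` is a ring of five atoms as drawn. To reach it, N3-C2 forms and N9-C1 forms, which places the selenium-bearing carbon next to N9 and the methylene carbon next to the nitrogen that holds the aryl group. C2-C1 drops to a single bond, and N3-N5 drops to a single bond. At the saddle point the reacting atoms form a ring of five atoms. The saddle point and the minima on both sides were optimised at B3LYP-D3(BJ)/def2-SVP in the gas phase; every other level enters as a single point on those geometries.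

How high is the barrier, and by how much does the number differ when these geometries are evaluated at another level? As a convention, energies are given in electronic energy at B3LYP-D3(BJ)/def2-SVP in the gas phase, unless something else is named, and a barrier is counted from the separated molecules. For this addition the calculation finds a barrier in electronic energy above the separated molecules at B3LYP-D3(BJ)/def2-SVP in the gas phase that comes to 14.7 kcal/mol. With the next basis set in the list, the same step has a barrier in electronic energy above the separated molecules at B3LYP-D3(BJ)/6-31G(d)//B3LYP-D3(BJ)/def2-SVP in the gas phase that comes to 12.7 kcal/mol. The third level built on this functional yields a barrier in electronic energy above the separated molecules at B3LYP-D3(BJ)/def2-TZVP//B3LYP-D3(BJ)/def2-SVP in the gas phase that comes to 18.2 kcal/mol. Turning to the second functional, the single points give a barrier in electronic energy above the separated molecules at M06-2X/6-31G(d)//B3LYP-D3(BJ)/def2-SVP in the gas phase that comes to 18.3 kcal/mol. The remaining level returns a barrier in electronic energy above the separated molecules at M06-2X/def2-TZVP//B3LYP-D3(BJ)/def2-SVP in the gas phase that comes to 23.8 kcal/mol.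

What does each level say about the energy of ring closure as a whole? At the geometry's own level the step has a reaction energy in electronic energy between the separate, relaxed molecules of the two sides at B3LYP-D3(BJ)/def2-SVP in the gas phase that comes to -28.3 kcal/mol. Next in the list stands a reaction energy in electronic energy between the separate, relaxed molecules of the two sides at B3LYP-D3(BJ)/6-31G(d)//B3LYP-D3(BJ)/def2-SVP in the gas phase that comes to -30.9 kcal/mol. Then comes a reaction energy in electronic energy between the separate, relaxed molecules of the two sides at B3LYP-D3(BJ)/def2-TZVP//B3LYP-D3(BJ)/def2-SVP in the gas phase that comes to -22.3 kcal/mol. The second functional gives a reaction energy in electronic energy between the separate, relaxed molecules of the two sides at M06-2X/6-31G(d)//B3LYP-D3(BJ)/def2-SVP in the gas phase that comes to -35.1 kcal/mol. Its other basis set gives a reaction energy in electronic energy between the separate, relaxed molecules of the two sides at M06-2X/def2-TZVP//B3LYP-D3(BJ)/def2-SVP in the gas phase that comes to -27.5 kcal/mol.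

The shifts of the barrier are taken in the same order of levels. Set against B3LYP-D3(BJ)/def2-SVP, B3LYP-D3(BJ)/6-31G(d)//B3LYP-D3(BJ)/def2-SVP lowers the barrier, counted from the separated molecules, by 2.1 kcal/mol, both in electronic energy in the gas phase. Set against B3LYP-D3(BJ)/def2-SVP, B3LYP-D3(BJ)/def2-TZVP//B3LYP-D3(BJ)/def2-SVP raises the barrier, counted from the separated molecules, by 3.4 kcal/mol, both in electronic energy in the gas phase. Set against B3LYP-D3(BJ)/def2-SVP, M06-2X/6-31G(d)//B3LYP-D3(BJ)/def2-SVP raises the barrier, counted from the separated molecules, by 3.6 kcal/mol, both in electronic energy in the gas phase. Set against B3LYP-D3(BJ)/def2-SVP, M06-2X/def2-TZVP//B3LYP-D3(BJ)/def2-SVP raises the barrier, counted from the separated molecules, by 9.0 kcal/mol, both in electronic energy in the gas phase.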